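This case concerns a single anion, `CC(C)(C)O[CH2:1][C:6](=[O:7])[N-:4][Cl:3]`. Its nitrogen, N4, bears the formal negative charge and has two neighbours: the chlorine Cl3 and the carbonyl carbon C6. C6 carries the oxygen O7 through a double bond and is joined on its other side to the methylene carbon C1. C1 in turn carries the oxygen of a tert-butoxy group, which stands next to the reacting atoms and is drawn alike on both sides of the reaction. The step as drawn is `CC(C)(C)O[CH2:1][C:6](=[O:7])[N-:4][Cl:3]>>CC(C)(C)O[CH2:1][N:4]=[C:6]=[O:7].[Cl-:3]`. The step drawn here, read from left to right, is a Hofmann rearrangement of an N-haloamide anion to an isocyanate and a halide ion.

Comparing the two sides atom by atom, C1-N4 forms, C1-C6 breaks and N4-Cl3 breaks. The methylene carbon C1 thus ends up on N4 in place of C6. Seen from N4, the atom gives up Cl3 and takes up C1, while it stays bonded to C6. Cl3 departs as the free ion `[Cl-]`, carrying the negative charge, and the neutral `CC(C)(C)O[CH2:1][N:4]=[C:6]=[O:7]` remains. In that structure C6-N4 is drawn as a double bond, and N4 stands between C1 and C6. What the structures leave open is the height of the climb and the sequence of these changes.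

Throughout, unless something else is named, an energy here is an electronic energy at B3LYP-D3(BJ)/ma-def2-SVP (with p functions on hydrogen) in a conductor-like polarizable continuum model of water, and a barrier is counted from the minimum at the reactant end of the path; the geometries were optimised in that medium too. Bond orders are Wiberg bond orders in the IAO basis.

At N4 the bond to watch is N4-Cl3, with C1-C6 and C1-N4 beside it. At 26% of the stretch of the path in which the bonds change the electronic energy at B3LYP-D3(BJ)/ma-def2-SVP (with p functions on hydrogen) in a conductor-like polarizable continuum model of water is 10.8 kcal/mol above the minimum at the reactant end of the path, with C1-N4 at 2.23 Å (bond order 0.13), C1-C6 at 1.69 Å (0.68), N4-Cl3 at 2.31 Å (0.47).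

Where does the transition state lie? The transition state comes at 31% of the stretch of the path in which the bonds change. Judged by how far the bond changes have come at the transition state, 38% on average (under 40% early, over 60% late), the transition state is early; the per cent of the stretch says where it lies on the way, which is another measure.

How high does it stand? The climb comes out as an 11.3 kcal/mol barrier in electronic energy above the minimum at the reactant end of the path at B3LYP-D3(BJ)/ma-def2-SVP (with p functions on hydrogen) in a conductor-like polarizable continuum model of water. Beside it stands a 20.0 kcal/mol barrier in electronic energy above the minimum at the reactant end of the path at ωB97M-V/def2-TZVP//B3LYP-D3(BJ)/ma-def2-SVP (with p functions on hydrogen) in a conductor-like polarizable continuum model of water.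

How does N4-Cl3 compare with C1-N4 and C1-C6 at that saddle point? N4-Cl3 is further along than C1-N4 at the transition state, and N4-Cl3 is further along than C1-C6 at the transition state.

Do C1-N4 and N4-Cl3 change together or one after the other? Along the path N4-Cl3 changes before C1-N4. N4-Cl3 reaches half of its change at 26% of the stretch of the path in which the bonds change, C1-C6 reaches half of its change at 38% of that stretch, and C1-N4 reaches half of its change at 66% of that stretch. The path runs in one stage.

The bond to follow from here is the new one, C1-N4, along with what remains of C1-C6 and N4-Cl3. At 77% of the stretch of the path in which the bonds change the electronic energy at B3LYP-D3(BJ)/ma-def2-SVP (with p functions on hydrogen) in a conductor-like polarizable continuum model of water is 17.8 kcal/mol below the minimum at the reactant end of the path, with C1-N4 at 1.80 Å (bond order 0.62), C1-C6 at 2.15 Å (0.10), N4-Cl3 at 2.94 Å (0.01).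

The point at 77% of that stretch is not the path's end: its energy stands 29.7 kcal/mol above the minimum at the product end of the path. The calculation gives a reaction energy in electronic energy between the minima at the two ends of the path at B3LYP-D3(BJ)/ma-def2-SVP (with p functions on hydrogen) in a conductor-like polarizable continuum model of water that comes to -47.5 kcal/mol.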